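In `C=CC[N+:8](=[CH2:1])[O-:3].CC(C)[C:6]#[CH:7]>>C=CC[N:8]1[CH2:1][CH:7]=[C:6](C(C)C)[O:3]1` the bonds to be made are C1-C7 and O3-C6. No bond breaks outright. C1-N8 drops to a single bond, and C7-C6 drops to a double bond. N8-O3 is drawn as a single bond on both sides of the arrow.

As drawn, from left to right, this step is a 1,3-dipolar cycloaddition of a nitrone to an alkyne.

What are the two molecules? The nitrone, `C=CC[N+:8](=[CH2:1])[O-:3]`, has a chain of three reacting atoms: the methylene end C1 is double-bonded to N8, and N8 is bonded to O3. N8 carries a formal positive charge and O3 a formal negative charge. The alkyne, `[CH:7]#[C:6]C(C)C`, offers the triple bond C7-C6, and C7 is its terminal carbon.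

What sits at the reacting atoms? C1 bears two hydrogens. O3 carries no substituent and is bonded to N8 alone. N8 bears an allyl group, a chain of three carbons that ends in a carbon-carbon double bond. That double bond stands unchanged on both sides of the arrow. On the alkyne, C7 bears one hydrogen and C6 bears an isopropyl group. Each partner therefore brings one substituent to the reacting atoms, the nitrone at N8 and the alkyne at C6.

Which end of the one partner meets which end of the other? The methylene carbon C1 is joined to C7, the carbon with the hydrogen. The oxygen O3 is joined to C6, the carbon with the isopropyl group.

What does the product look like? In `C=CC[N:8]1[CH2:1][CH:7]=[C:6](C(C)C)[O:3]1` a ring of five atoms closes, and it runs from N8 through C1, C7, C6 and O3 back to N8. C1 is now a ring methylene between N8 and C7. C7 keeps its hydrogen and is double-bonded to C6. C6 holds the isopropyl group and is bonded to O3. N8 still bears the allyl group and is bonded to both C1 and O3. The product carries no formal charges.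

And the structure between these ends? At the saddle point the reacting atoms C1, C7, C6, O3 and N8 form a ring of five atoms.

Counted from the complex of the two partners, the energies are electronic, at B3LYP-D3(BJ)/def2-SVP in the gas phase; how far a bond has come is measured by the share made of its change in Wiberg bond order from end to end of the path. This step's barrier is 13.8 kcal/mol and its reaction energy -45.4 kcal/mol. The saddle point in numbers: C1-C7 2.18 Å (bond order 0.35) and O3-C6 2.20 Å (bond order 0.27).

30%: so far, on the mean, the two forming bonds have come at the saddle point; over 223 steps of the class, computed alike, the median is 31%, and the middle eight tenths run from 28% to 33%: this step lies inside that span. These steps split at their median reaction energy, -43.3 kcal/mol: the more downhill half has its saddle points at a median of 29%, the other half at 32%: in this class the bonds have come less far at the saddle points of the more downhill steps; this step is of the more downhill half. Its class beside two others computed alike, in the order of their median reaction energies; each gives that median and the median of how far the bonds have come at the saddle points: this step's own class, 223 steps: -43.3 kcal/mol, 31%; 45 steps of the kind a 1,3-dipolar cycloaddition of an azimine to an alkene: -26.9 kcal/mol, 39%; 49 steps of the kind a loss of carbon monoxide from a pyrrole-2,3-dione to an imidoylketene: +39.7 kcal/mol, 75%. Eight of ten or more of the steps of this step's class keep within 3 points of its median; allow for as much on a next step of the class; less far the more downhill that next step is. At the more reliable ωB97M-V/def2-TZVP the median reaction energy for the loss of carbon monoxide from a pyrrole-2,3-dione to an imidoylketene would be about +31 kcal/mol in place of +39.7 kcal/mol.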